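Take the ring of five atoms that the reacting atoms form at the saddle point of `C/[C:4](C(=O)C(F)(F)F)=[S+:8]\[O-:5].CC(=O)[C:7]#[CH:2]>>CC(=O)[C:7]1=[CH:2][O:5][S:8][C@:4]1(C)C(=O)C(F)(F)F`: C4, S8, O5, C2 and C7. The step drawn here, read from left to right, is a 1,3-dipolar cycloaddition of a sulfine (a thiocarbonyl oxide) to an alkyne. This sulfine has two forms, and this step starts from the one with the larger group on carbon across from the oxygen; its barrier and reaction energy count from that form alone.

Read the two sides. C4 carries a methyl group and a trifluoroacetyl group and is double-bonded to S8, which bears the formal positive charge. O5, bound to S8, bears the formal negative charge. In the alkyne, C7 carries an acetyl group and C2 carries a hydrogen. Two bonds form, C4-C7 and O5-C2. C4-S8 drops to a single bond, and C7-C2, a triple bond on the left, is a double bond in the product.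

What has to be known now? How high does the saddle point stand above the two separated molecules? And how much of that number belongs to the level at which it is evaluated? The level has to be fixed ahead of any number: the saddle point and the minima on both sides were optimised at B3LYP-D3(BJ)/def2-SVP in gas phase, and every other level here is a single point on those structures. Energies are given in electronic energy at B3LYP-D3(BJ)/def2-SVP in the gas phase and a barrier is counted from the separated molecules, unless something else is named.

What does a change of basis set alone do to the barrier, with the functional kept? In the calculation, in electronic energy in the gas phase, the change from B3LYP-D3(BJ)/def2-SVP to B3LYP-D3(BJ)/6-31G(d)//B3LYP-D3(BJ)/def2-SVP moves the barrier, counted from the separated molecules, by 0.3 kcal/mol: the two values count as about the same. The second basis set under that functional comes next, and here in electronic energy in the gas phase, the change from B3LYP-D3(BJ)/def2-SVP to B3LYP-D3(BJ)/def2-TZVP//B3LYP-D3(BJ)/def2-SVP raises the barrier, counted from the separated molecules, by 8.9 kcal/mol. With a second functional on that same basis set, the computed answer is that in electronic energy in the gas phase, the change from B3LYP-D3(BJ)/def2-SVP to PBE0-D3(BJ)/def2-TZVP//B3LYP-D3(BJ)/def2-SVP raises the barrier, counted from the separated molecules, by 7.5 kcal/mol. What about a third functional, taken with two basis sets? On the first of them, in electronic energy in the gas phase, the change from B3LYP-D3(BJ)/def2-SVP to ωB97X-D/6-311+G(d,p)//B3LYP-D3(BJ)/def2-SVP raises the barrier, counted from the separated molecules, by 8.7 kcal/mol. On the second, in electronic energy in the gas phase, the change from B3LYP-D3(BJ)/def2-SVP to ωB97X-D/def2-TZVP//B3LYP-D3(BJ)/def2-SVP raises the barrier, counted from the separated molecules, by 14.4 kcal/mol.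

With the shifts in hand, what is the height itself at each level? One set of structures, the saddle point and the minima on both sides as optimised at B3LYP-D3(BJ)/def2-SVP, gives a barrier in electronic energy above the separated molecules in the gas phase of 9.3 kcal/mol at B3LYP-D3(BJ)/def2-SVP, 9.0 kcal/mol at B3LYP-D3(BJ)/6-31G(d), 18.2 kcal/mol at B3LYP-D3(BJ)/def2-TZVP, 16.8 kcal/mol at PBE0-D3(BJ)/def2-TZVP, 18.0 kcal/mol at ωB97X-D/6-311+G(d,p) and 23.7 kcal/mol at ωB97X-D/def2-TZVP.

And the other end of the path, at each of these levels? For the level of the geometry, the calculation shows a -68.1 kcal/mol reaction energy in electronic energy between the separate, relaxed molecules of the two sides at B3LYP-D3(BJ)/def2-SVP in the gas phase. The next basis set brings a -66.4 kcal/mol reaction energy in electronic energy between the separate, relaxed molecules of the two sides at B3LYP-D3(BJ)/6-31G(d)//B3LYP-D3(BJ)/def2-SVP in the gas phase. The one after it brings a -49.7 kcal/mol reaction energy in electronic energy between the separate, relaxed molecules of the two sides at B3LYP-D3(BJ)/def2-TZVP//B3LYP-D3(BJ)/def2-SVP in the gas phase. With the second functional comes a -58.2 kcal/mol reaction energy in electronic energy between the separate, relaxed molecules of the two sides at PBE0-D3(BJ)/def2-TZVP//B3LYP-D3(BJ)/def2-SVP in the gas phase. The third functional contributes a -63.9 kcal/mol reaction energy in electronic energy between the separate, relaxed molecules of the two sides at ωB97X-D/6-311+G(d,p)//B3LYP-D3(BJ)/def2-SVP in the gas phase on one basis set. On the other it comes with a -54.0 kcal/mol reaction energy in electronic energy between the separate, relaxed molecules of the two sides at ωB97X-D/def2-TZVP//B3LYP-D3(BJ)/def2-SVP in the gas phase.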